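Question: how high is the barrier of the step below at each of three levels of theory, and what does each change of level do to that number?

Answer: in `COc1cccc([N:9]=[N+:6]=[N-:4])c1` the azide chain N9, N6, N4 is attached to a benzene ring through N9, and the same ring carries a methoxy group meta to N9. In `[CH2:8]=[C:5](C#N)C#N` the carbon C5 bears two cyano groups, while C8 is a bare methylene end, joined to C5 by a double bond. The reaction as drawn is `COc1cccc([N:9]=[N+:6]=[N-:4])c1.N#C[C:5](C#N)=[CH2:8]>>COc1cccc([N:9]2[N:6]=[N:4][C:5](C#N)(C#N)[CH2:8]2)c1`. As drawn, from left to right, this step is a 1,3-dipolar cycloaddition of an azide to an alkene.

Two bonds form, N9-C8 and N4-C5, so the methylene end ends up on the aryl-bearing nitrogen and the carbon with both cyano groups on the terminal nitrogen. A five-membered ring closes, and C8-C5 and N9-N6 each drop to a single bond.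

The saddle point and the minima on both sides were optimised at B3LYP-D3(BJ)/def2-SVP. The levels B3LYP-D3(BJ)/6-31G(d) and ωB97X-D/def2-SVP are single points on those geometries. What does each of these two levels do to the barrier, and how high is the barrier at each? Unless something else is named, an energy here is an electronic energy at B3LYP-D3(BJ)/def2-SVP in the gas phase and a barrier is counted from the separated molecules.

Take first the exchange of the basis set, with the functional kept: from B3LYP-D3(BJ)/def2-SVP to B3LYP-D3(BJ)/6-31G(d)//B3LYP-D3(BJ)/def2-SVP the barrier, counted from the separated molecules, moves by 0.6 kcal/mol: the two values count as about the same; both barriers are in electronic energy in the gas phase. Now keep the basis set and exchange the functional: from B3LYP-D3(BJ)/def2-SVP to ωB97X-D/def2-SVP//B3LYP-D3(BJ)/def2-SVP the barrier, counted from the separated molecules, rises by 2.6 kcal/mol; both barriers are in electronic energy in the gas phase.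

Now the barriers themselves, beginning with the level of the geometries. The step has a barrier that comes to 10.3 kcal/mol above the separated molecules, in electronic energy at B3LYP-D3(BJ)/def2-SVP in the gas phase. With the other basis set, the calculation gives a barrier that comes to 9.7 kcal/mol above the separated molecules, in electronic energy at B3LYP-D3(BJ)/6-31G(d)//B3LYP-D3(BJ)/def2-SVP in the gas phase. With the other functional, the step has a barrier that comes to 12.9 kcal/mol above the separated molecules, in electronic energy at ωB97X-D/def2-SVP//B3LYP-D3(BJ)/def2-SVP in the gas phase.

What separates the two ends of the step at these levels? Taken in the same order, the first entry is a -17.4 kcal/mol reaction energy between the separate, relaxed molecules of the two sides, in electronic energy at B3LYP-D3(BJ)/def2-SVP in the gas phase. The next entry is a -18.7 kcal/mol reaction energy between the separate, relaxed molecules of the two sides, in electronic energy at B3LYP-D3(BJ)/6-31G(d)//B3LYP-D3(BJ)/def2-SVP in the gas phase. The third level of the series gives a -24.0 kcal/mol reaction energy between the separate, relaxed molecules of the two sides, in electronic energy at ωB97X-D/def2-SVP//B3LYP-D3(BJ)/def2-SVP in the gas phase.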